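In `CC(C)[C@@H:3](C1CCC1)[C:5](=O)[N:4]=[N+:2]=[N-:7]>>CC(C)[C@@H:3](C1CCC1)[N:4]=[C:5]=O.[N:2]#[N:7]` the bonds to make and break are these: C3-N4 forms, C3-C5 breaks, N4-N2 breaks. As drawn, from left to right, this step is a Curtius rearrangement.

Start with the reactant: a single molecule, an acyl azide. C5 is the carbonyl carbon, double-bonded to its oxygen and single-bonded to C3 and N4. The azide chain runs N4, N2, N7, drawn with two double bonds, a formal plus on the central N2 and a formal minus on the terminal N7. N4 carries no formal charge. C3 bears four different groups: one hydrogen, an isopropyl group, a cyclobutyl group and C5. That makes it a stereocentre. The cyclobutyl ring has four carbons, and none of them is a labelled atom. The isopropyl group, the cyclobutyl group and the hydrogen stay on C3 throughout.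

New in the products: C3 now bears N4, and C5-N4 rises to a double bond. N4, C5 and the oxygen thus make up an isocyanate group, with C5 double-bonded to both neighbours. The carbon-oxygen bond at C5 is drawn double on both sides. N2-N7 rises to a triple bond and departs as a separate, neutral nitrogen molecule, and the formal charges of the azide chain are gone. One molecule has become two. The stereo mark at C3 reads the same on both sides of the drawing, with N4 in the place that C5 held.

The geometries come from B3LYP-D3(BJ)/def2-SVP; the barriers, electronic energies in the gas phase, count from the reactant at its lowest located minimum. This step's barrier is 33.6 kcal/mol at B3LYP/def2-SVP and 33.7 kcal/mol at B3LYP-D3(BJ)/def2-SVP: it moves by +0.1 kcal/mol. Of its class 203 steps are computed alike: for them that move has a median of +0.3 kcal/mol, and eight of ten lie between -0.2 kcal/mol and +0.6 kcal/mol: this step lies inside that span. A small median move, +0.3 kcal/mol: on a next step of this class computed alike allow for 0.5 kcal/mol around the barrier at B3LYP/def2-SVP with the median added: so near the sum came to the barrier at B3LYP-D3(BJ)/def2-SVP in eight of ten or more of these steps. This step's own sum, 33.9 kcal/mol, misses its barrier at B3LYP-D3(BJ)/def2-SVP by 0.2 kcal/mol: within the allowance. On the same geometries the more reliable ωB97M-V/def2-TZVP gives this step a barrier of 25.6 kcal/mol.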